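The first thought of a forecaster seeing `c1[n:5]c2c(c(O)c1C(NCCCCCCCC)=O)cccc2F.C[CH2:9][Br:6]>>O=C(c1c(O)c2c([n+:5]([CH2:9]C)c1)c(ccc2)F)NCCCCCCCC.[Br-:6]` would be of charge: two neutral molecules should give a cation and an anion. The change drawn is an SN2 attack on an alkyl halide by a pyridine-type nitrogen. What has to be known here? How much does the step cost, and how long are N5-C9 and C9-Br6 in the transition state? The forecaster reasoned that nothing around the two ions would stabilise this separation of charge. It reasoned that the methyl group on C9 would add some cost to attack at that carbon. The forecaster assumed that the fluorine would hinder the approaching carbon and pull electron density from N5. The carboxamide was thought to withdraw density too. The hydroxyl group should give some density back, but it should offset the withdrawal only partly. The forecaster argued that the large ring system could spread the positive charge. Bromide should also leave readily. Taken as a whole, these features should raise the barrier above that of a simple pyridine attacking a methyl halide. And the lengths? The forecaster expected C9-Br6 to be well stretched at the saddle point. It reasoned that N5-C9 should be fairly short there. The weak attack by N5 and the nearby fluorine might keep that distance slightly longer.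

OrbMol v2 (a neural network potential) yielded both energies and geometries. Gas-phase electronic energy is meant, counted from the two partners' complex, except where stated. How high is the step, then? The computation finds a barrier that comes to 32.2 kcal/mol. The blind forecast of 31.0 kcal/mol for the barrier lay 1.2 kcal/mol too low. The path was followed from a single initial conformer.

What can be said of the two molecules and the two bonds at the saddle point? Bond orders (Wiberg) and charges were taken from GFN2-xTB. Between the two molecules, the substrate has given up charge at the transition state, and the bromoethane has taken up charge at the saddle point. The optimised structure carries N5-C9 with a bond order of 0.41 at the transition state, alongside C9-Br6 with a bond order of 0.45.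

How close are N5 and C9? The computed geometries set an N5-C9 distance of 1.49 Å at the product end of the path beside N5-C9 at 1.93 Å at the transition state. The guess of 2.02 Å for N5-C9 ended up 0.09 Å too long. And what of the bond that breaks? For that bond, the computation finds a C9-Br6 separation of 1.96 Å at the reactant end of the path, and beside it a C9-Br6 distance of 2.60 Å at the transition state. The guess of 2.55 Å for C9-Br6 came out 0.05 Å too short. The potential imitates ωB97M-V with def2-TZVPD.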